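How high is the climb in `FC(F)(F)/[C:6]([CH:9]=[CH2:5])=[CH:8]\CCC/[CH:2]=[CH:7]/F>>FC(F)(F)[C:6]1=[CH:9][CH2:5][C@H:7](F)[C@H:2]2CCC[C@H:8]12`, and how far have the two new bonds come at the top of it?

The forecaster's first thought on seeing these structures was that the trifluoromethyl group on C6 would make the four-carbon unit C5, C9, C6, C8 electron-poor. As drawn, from left to right, this step is an intramolecular Diels-Alder reaction.

Let us read the drawing slowly before going on. At one end of the reactant, C5 is a methylene end, doubly bonded to C9. C9 is bonded to C6, and C6 is doubly bonded to C8. From C8 a chain of three methylene groups runs to C2, and C2 is doubly bonded to C7, which bears the fluorine. As drawn, the product `F[C@H:7]1[CH2:5][CH:9]=[C:6](C(F)(F)F)[C@H:8]2CCC[C@@H:2]21` is a five-membered ring fused to a six-membered ring. Two bonds form, C5-C7 and C8-C2. C9-C6 rises to a double bond, while C5-C9, C6-C8 and C7-C2 each drop to a single bond.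

Now back to the forecaster. The forecaster reasoned that the fluorine on C7 would be only a weak activator of the C7-C2 double bond. It judged that the pairing of the two parts would be poorly matched. The forecaster thought the trans closure would also pull the three-carbon tether into a stretched arrangement. The forecaster concluded that both points should push the barrier up. For the lengths, the forecaster expected C8-C2 to be the more advanced bond because the short tether would constrain it. It reasoned that C5-C7 would have more freedom, and that this bond would lag. The forecaster pictured both new bonds as unfinished and the diene as only partly flattened at the top of the climb. It concluded that the transition state would lie near the middle of the path.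

Now let us take the calculation one item at a time. Energies are given in electronic energy at ωB97M-V/def2-TZVP//B3LYP-D3(BJ)/def2-SVP in the gas phase and a barrier is counted from the minimum at the reactant end of the path, unless something else is named. For this closure the calculation arrives at a 24.9 kcal/mol barrier in electronic energy above the minimum at the reactant end of the path at ωB97M-V/def2-TZVP//B3LYP-D3(BJ)/def2-SVP in the gas phase. The blind forecast of 28.0 kcal/mol for the barrier in electronic energy above the minimum at the reactant end of the path at ωB97M-V/def2-TZVP//B3LYP-D3(BJ)/def2-SVP in the gas phase was 3.1 kcal/mol too high. The full step comes with a reaction energy of -45.1 kcal/mol in electronic energy between the minima at the two ends of the path at ωB97M-V/def2-TZVP//B3LYP-D3(BJ)/def2-SVP in the gas phase.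

Next, the top of the climb itself. The saddle point carries a single imaginary frequency of 501i cm-1. C5-C7 makes up 60% of the stretching of the two forming bonds in the imaginary mode, and C8-C2 makes up 40% of the stretching of the two forming bonds in the imaginary mode. The optimised structure has C8-C2 at 2.20 Å at the transition state. The forecast of 2.15 Å for C8-C2 was 0.05 Å too short, which counts as a hit. For the other new bond the computed geometry gives C5-C7 at 2.29 Å. The forecast of 2.35 Å for C5-C7 was 0.06 Å too long, which counts as a hit. C8-C2 at the transition state, 2.20 Å, is shorter than C5-C7, 2.29 Å. The finished ring has C5-C7 at 1.53 Å at the product end of the path and C8-C2 at 1.53 Å.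

Lengths are one measure, and bond orders are another. Here the charges are IAO charges and the bond orders are of Wiberg's kind, in the IAO basis, at B3LYP-D3(BJ)/def2-SVP. The two new bonds stand at a bond order of 0.33 for C5-C7 at the transition state and a bond order of 0.35 for C8-C2. Along the old diene framework the saddle point shows a bond order of 1.32 for C9-C6, a bond order of 1.55 for C5-C9 and a bond order of 1.44 for C6-C8. The fluorinated double bond has a bond order of 1.49 for C7-C2.

Now, how far along is all this? Along the path C8-C2 and C5-C7 change together, and along the path the bonds change in one stage. C5-C7 has covered 33% of the way to its product bond order at the transition state, and C8-C2 has covered 35% of the way to its product bond order. C8-C2 and C5-C7 are about equally far along at the transition state. The two forming bonds have made 34% of their change in bond order on average at the transition state. The blind forecast that the transition state would be central does not hold: this is an early transition state.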